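Question: how does the ring-closing step `Cl[C:2]#[N+:8][O-:4].O=C1C=C(Br)C(=O)[CH:1]=[CH:6]1>>O=C1C=C(Br)C(=O)[C@H:1]2[C:2](Cl)=[N:8][O:4][C@@H:6]12` run, and how high is its barrier?

Read the drawn structures to begin with. Partner A is `[O-:4][N+:8]#[C:2]Cl`, which bears C2, O4 and N8, and partner B is `O=C1[CH:6]=[CH:1]C(=O)C(Br)=C1`, which bears C1 and C6. In partner A a chlorine atom sits on C2, C2 is triply bonded to N8, and N8 carries the formally negative O4. In partner B the atoms C1 and C6 are the two hydrogen-bearing carbons of one ring double bond, and each of them stands next to a carbonyl group. The bromine atom sits on the other double bond of the six-membered ring. Two new bonds are needed: C2-C1 forms and O4-C6 forms. The result is a five-membered ring fused to the six-membered one, as in `O=C1C(Br)=CC(=O)[C@@H]2ON=C(Cl)[C@H]12`.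

From the structures the forecaster reasoned that a double bond between two carbonyl groups should be poor in electrons. It reasoned that the dipole would therefore give electrons into the alkene, and, mistakenly, that the carbon end of the dipole should carry the greatest weight in that donation; in a nitrile oxide the nucleophilic end, with the larger HOMO coefficient, is the oxygen. The forecaster concluded that the carbon-carbon contact would be tighter and further developed at the saddle point, while the oxygen end was expected to trail. For the barrier, the forecaster argued that the doubly flanked double bond should make the addition easy, and that counting from the complex would add something back.

Now to the saddle point itself, where the reacting atoms form a ring of five. The optimised structure has C2-C1 at 2.24 Å and O4-C6 at 2.32 Å at the transition state. On the carbon-carbon contact, the forecast of 2.20 Å for C2-C1 was 0.04 Å too short, which counts as a hit. The forecast of 2.40 Å for O4-C6 was 0.08 Å too long, which counts as a hit. How far has each bond come? Here by bond order is meant the Wiberg bond order in the IAO basis, by charge the IAO charge, at B3LYP-D3(BJ)/def2-SVP. On that scale C2-C1 stands at 27% of its change in bond order at the transition state, and O4-C6 stands at 22% of its change in bond order. The blind forecast that C2-C1 would be further along than O4-C6 at the transition state stays open: the calculation does not settle it. Where between the two ends does this point lie? In the calculation the transition state is early, and along the path the bonds change in one stage.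

What does it cost to bend each partner into shape? For that question barriers are counted from the complex of the two partners; unless something else is named they are given in electronic energy, in the gas phase, at ωB97M-V/def2-TZVP//B3LYP-D3(BJ)/def2-SVP. The computed answer is that the electronic distortion energy of partner A at B3LYP-D3(BJ)/def2-SVP in the gas phase, 13.7 kcal/mol, is larger than that of partner B, 3.4 kcal/mol.

How high is the climb, then? The calculation finds a barrier in electronic energy above the complex of the two partners at ωB97M-V/def2-TZVP//B3LYP-D3(BJ)/def2-SVP in the gas phase that comes to 12.4 kcal/mol. Concerning this height, the blind forecast of 11.0 kcal/mol for the barrier in electronic energy above the complex of the two partners at ωB97M-V/def2-TZVP//B3LYP-D3(BJ)/def2-SVP in the gas phase was 1.4 kcal/mol too low, which counts as a hit. The step ends with a reaction energy of -43.5 kcal/mol in electronic energy between the minima at the two ends of the path at ωB97M-V/def2-TZVP//B3LYP-D3(BJ)/def2-SVP in the gas phase.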